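`C/[N+:7]([CH2-:5])=[CH:6]\C.CO[CH:8]=[CH2:9]>>CO[C@@H:8]1[CH2:5][N:7](C)[C@H:6](C)[CH2:9]1`

`C=C/[CH:6]=[N+:7](\C)[CH2-:5].CO[CH:8]=[CH2:9]>>C=C[C@@H:6]1[N:7](C)[CH2:5][C@H:8](OC)[CH2:9]1`

Taken from left to right as drawn, the one reaction is a 1,3-dipolar cycloaddition of an azomethine ylide to an alkene and so is the other.

The single change between the two structures is the group on C6: the methyl member carries a methyl group there, the vinyl member a vinyl group. On the left-hand side of each reaction stand two molecules. One is the azomethine ylide, in which C6 is double-bonded to N7, N7 bears a methyl group and a positive formal charge, and the methylene end C5, bonded to N7, bears a negative formal charge. The other is the same alkene in both reactions, with a methoxy group on C8 of the C8-C9 double bond and C9 as its methylene end. On the right-hand side of each reaction stands one neutral molecule, with a five-membered ring made up of N7, C5, C8, C9 and C6. In both reactions the right-hand side has two bonds that the left-hand side lacks: C6-C9 and C5-C8. The C6-N7 double bond drops to a single bond, and the C9-C8 double bond drops to a single bond. The varied group stands directly on C6, an atom whose bonds change: on the left-hand side C6 is the carbon double-bonded to N7, and on the right-hand side it is the ring carbon bonded to N7 and C9.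

Which member has the lower, that is the more negative, reaction energy is said only for differences above 1.0 kcal/mol; right-hand side less left-hand side, taken between the separate, relaxed molecules of the two sides: that is either member's reaction energy; what is compared throughout is the electronic reaction energy at B3LYP-D3(BJ)/def2-SVP; in the solvent model no structure is relaxed again: reactants and products stand as optimised in the gas phase. For the reaction energy in the gas phase the calculation returns -67.6 kcal/mol for the methyl member and -56.1 kcal/mol for the vinyl member: a difference of 11.5 kcal/mol, and the methyl member lies lower. The methyl member's reaction energy in a conductor-like polarizable continuum model of acetonitrile amounts to -65.5 kcal/mol, the vinyl member's to -52.9 kcal/mol, so that the methyl member lies 12.6 kcal/mol lower. The vinyl member's reaction energy less the methyl member's equals the energy of an exchange on paper, in which the vinyl member's reaction runs forwards and the methyl member's backwards. Putting the conductor-like model of acetonitrile in place of the gas phase shifts the methyl member's reaction energy by +2.1 kcal/mol and the vinyl member's by +3.2 kcal/mol; with its sign, the difference is +11.5 kcal/mol before and +12.6 kcal/mol after the change, 1.1 kcal/mol apart. Within the class (381 counted pairs from 354 reactions), this change of medium shifts a reaction energy by 4.3 kcal/mol and the difference within a pair by 0.5 kcal/mol, median sizes; in eight pairs out of ten the difference changes by at most 1.0 kcal/mol; ranking is possible in the gas phase for 298 pairs: in the conductor-like model of acetonitrile the ranking comes out the same in 280, opposite in none, too close to call in 18; that count includes this pair. If a further pair from the class is to be judged, the difference in the gas phase is kept as the estimate in the conductor-like model of acetonitrile, with 1.0 kcal/mol either way covering eight cases out of ten; the ranking is kept in 280 of 298 ranked pairs; the 0.5 kcal/mol of a difference compares with 4.3 kcal/mol for a reaction energy on its own: at least double; what is measured is the change of medium, not the error of the continuum model. Held against that rule, this pair's difference changes by 1.1 kcal/mol, outside the rule's 1.0 kcal/mol; the methyl member stays the lower member, in the gas phase and in the conductor-like model of acetonitrile.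

How often such an estimate holds was counted on some computed cases of the class; for further cases it may hold less often.

On the same geometries the more reliable ωB97M-V/def2-TZVP gives gas-phase reaction energies of -74.2 kcal/mol for the methyl member and -65.8 kcal/mol for the vinyl member.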